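The forecaster thought of the trifluoromethyl group on seeing `C1CC1[N+:3](=[CH2:6])[O-:4].C[C:7](C)=[CH:2]C(F)(F)F>>C[C:7]1(C)[CH2:6][N:3](C2CC2)[O:4][C@H:2]1C(F)(F)F`. The step drawn here, read from left to right, is a 1,3-dipolar cycloaddition of a nitrone to an alkene. Partner A is `[CH2:6]=[N+:3]([O-:4])C1CC1`, which bears N3, O4 and C6, and partner B is `C[C:7](C)=[CH:2]C(F)(F)F`, which bears C2 and C7.

What can be read off the drawing? C6 is a bare methylene end, C2 carries one hydrogen and the trifluoromethyl group, and C7 carries two methyl groups. The cyclopropyl group stays on N3. C6-C7 and O4-C2 form, and a ring of five atoms closes in the product. C6-N3 drops to a single bond, and so does C7-C2.

The forecaster reasoned that the trifluoromethyl group would draw electron density from the alkene and lower its empty orbital. It reasoned that this would help C6 attack C7. The two methyl groups on C7 should hold that contact outward at the transition state. The forecaster thought that O4 would be less demanding in reaching C2. The forecaster concluded that O4-C2 would be the more advanced bond and that C6-C7 would be clearly longer. The forecaster argued that the alkene should help the barrier, but that building a quaternary centre at C7 should push it upward. The forecaster judged that both new bonds would still be long at the transition state, and it concluded that this point would be central.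

Those are expectations, and each needs its own test. What has to be known? Three things: where the atoms stand at the saddle point, how much bond exists there, and what energy it takes to get there.

Begin with the carbon end. The optimised saddle point has a C6-C7 distance of 2.10 Å at the transition state. The forecast of 2.35 Å for C6-C7 came out 0.25 Å too long. The oxygen end needs the same question, and there the structure has an O4-C2 distance of 2.11 Å. The forecast of 2.05 Å for O4-C2 came out 0.06 Å too short, which counts as a hit.

A distance means little without its end point, so what do these contacts become in the ring? The finished product has a C6-C7 distance of 1.57 Å at the product end of the path and an O4-C2 distance of 1.42 Å.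

How much bonding do the saddle-point distances carry? A measure has to be fixed before that can be answered. By bond order is meant the Wiberg bond order in the IAO basis, by charge the IAO charge, at B3LYP-D3(BJ)/def2-SVP. The two new contacts show a bond order of 0.44 for C6-C7 at the transition state and a bond order of 0.35 for O4-C2. Inside the partners, the same structure has a bond order of 1.32 for C6-N3, a bond order of 1.41 for C7-C2 and a bond order of 1.23 for N3-O4.

How far has each new bond come on its way from nothing to a finished bond? C6-C7 stands at 46% of its change in bond order, and O4-C2 stands at 36% of its change in bond order. The blind forecast that O4-C2 would be the more advanced bond does not hold. The two forming bonds have made 41% of their change in bond order on average. The blind forecast that the transition state would be central holds: the transition state is central.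

Is there a halt on the way, some intermediate between the two ends? The path has a single stage.

Has charge crossed between the molecules by the saddle point? Partner A has given up 0.04 e of charge at the transition state, and partner B has taken up 0.04 e of charge at the transition state.

Which frontier orbitals are available to the two molecules before they meet? The calculation places the HOMO of partner A at -6.0 eV at B3LYP-D3(BJ)/def2-SVP and the LUMO of partner B at -0.6 eV at B3LYP-D3(BJ)/def2-SVP. For the opposite pairing it has the HOMO of partner B at -7.5 eV at B3LYP-D3(BJ)/def2-SVP and the LUMO of partner A at -0.8 eV at B3LYP-D3(BJ)/def2-SVP. Which pairing has the narrower gap? The gap from the HOMO of partner B to the LUMO of partner A at B3LYP-D3(BJ)/def2-SVP, 6.7 eV, is larger than the gap from the HOMO of partner A to the LUMO of partner B at B3LYP-D3(BJ)/def2-SVP, 5.5 eV.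

Now the energies, and here the terms have to be fixed before any figure means anything. Unless something else is named, an energy here is an electronic energy at M06-2X/def2-TZVP on geometries from B3LYP-D3(BJ)/def2-SVP in the gas phase and a barrier is counted from the separated molecules.

What does it take to bring both molecules into their saddle-point shapes? Each partner pays for its new shape, and the electronic distortion energy of partner A at B3LYP-D3(BJ)/def2-SVP in the gas phase, 19.5 kcal/mol, is larger than that of partner B, 14.1 kcal/mol. Against that payment stands an electronic interaction energy of -21.2 kcal/mol between the two distorted partners at the transition state at B3LYP-D3(BJ)/def2-SVP in the gas phase.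

What does the whole step deliver once the ring is closed? The calculation arrives at a -31.1 kcal/mol reaction energy at M06-2X/def2-TZVP//B3LYP-D3(BJ)/def2-SVP in the gas phase, in electronic energy, between the separate, relaxed molecules of the two sides.

One question remains open, the height of the climb itself, and a careful reader will want it from more than one method. With the saddle point and the minima on both sides kept as optimised at B3LYP-D3(BJ)/def2-SVP, the barrier in electronic energy above the separated molecules in the gas phase comes to 12.5 kcal/mol at B3LYP-D3(BJ)/def2-SVP, 22.0 kcal/mol at B3LYP/6-31G(d), 17.3 kcal/mol at M06-2X/6-311+G(d,p), 18.8 kcal/mol at ωB97M-V/def2-TZVP and 20.1 kcal/mol at M06-2X/def2-TZVP. The blind forecast of 15.5 kcal/mol for the barrier in electronic energy above the separated molecules at M06-2X/def2-TZVP//B3LYP-D3(BJ)/def2-SVP in the gas phase came out 4.6 kcal/mol too low. The transition state computed for this step is the endo one; the exo one lies lower in energy.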